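Bonds to track in `C[Si](C)(C)C[C@H:1]1[C:5](=O)[CH:3]=[C:2]1C(F)(F)F>>C[Si](C)(C)C/[CH:1]=[C:2](\C(F)(F)F)[CH:3]=[C:5]=O`: C5-C1 breaks, and the ring opens there. One molecule goes in and one comes out, with no partner to keep track of. The starting molecule is a four-membered all-carbon ring holding a ketone and one ring double bond. Going round it once: C5 is the ketone carbon, joined to C1 and C3; C3 carries one hydrogen and is double-bonded to C2; C2 carries a trifluoromethyl group and closes the ring through its single bond to C1. C1 is the stereocentre, with one hydrogen and a trimethylsilylmethyl group on it. As the ring opens, C3-C2 drops to a single bond, C2-C1 rises to a double bond, and C5-C3 rises to a double bond. What is new in the product: it is an open chain, C5 is now a ketene carbon, double-bonded to C3 and to its oxygen, and C1 is now an alkene carbon, no longer a stereocentre, with the new double bond to C2 drawn in the (Z) form.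

This reaction's class has a card (the numbers of one class's reactions, counted together), which rests on 31 reactions of our own computing; each is, as drawn, an electrocyclic ring opening of a cyclobutenone to a vinylketene; they all start from a cyclobutenone with one group or two groups at position 4 and a substituted alkyl group at position 3 or 4; where a reaction has more than one path, the card counts the one that forms the new stereogenic double bond in the (Z) form. The level is ωB97M-V/def2-TZVP//B3LYP-D3(BJ)/def2-SVP in the gas phase, the energies are electronic, and a barrier counts from the minimum at the reactant end of the path. On the card the middle eight tenths of the barriers run from 24.9 kcal/mol to 32.5 kcal/mol, around a median of 30.5 kcal/mol. As an estimate for a member left out, the median of the others has a mean absolute error of 3.1 kcal/mol; for 45% of the members it lies within two kcal/mol. The estimate for this reaction is 30.7 kcal/mol: the median of the members beside it. This reaction's barrier from the calculation itself is 24.9 kcal/mol. Among the card's barriers this one lies at the lower edge of the span that holds eight of ten, within 0.1 kcal/mol of that end. The estimate came out 5.8 kcal/mol too high, a miss larger than the card's mean error of 3.1 kcal/mol. At the saddle point, for C5-C1 the card's middle eight tenths run from 2.09 Å to 2.18 Å, the card's estimate is 2.12 Å, the calculated length 2.07 Å.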